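`[H]/[N:8]=[N:5]/[O:4][CH2:6]O`

C6-N5 is the bond to form and C6-O4 the bond to break, in this reaction: `[H]/[N:8]=[N:5]/[O:4][CH2:6]O>>[H]/[N:8]=[N+:5](/[O-:4])[CH2:6]O`. The bonds that change in this step: a carbon-nitrogen bond forms and a carbon-oxygen bond breaks; the members of its class, steps that start from one molecule, drawn from two public data sets and recomputed here, share this pattern. The class takes in which changing bonds share an atom and leaves out all else in a structure; in size the members go up to 10 non-hydrogen atoms.

What is the starting molecule? It is one open chain. A single hydrogen sits on N8, and a double bond joins N8 to N5. N5 is tied by a single bond to O4, and O4 by a single bond to C6, a methylene carbon that carries a hydroxyl group at the end of the chain. No atom of this molecule bears a formal charge.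

What surrounds the reacting atoms? N5 has two neighbours, N8 and O4. O4 also has two, N5 and C6. C6 has four: O4, the hydroxyl oxygen and two hydrogens.

Which atom changes its partner? C6 does. C6-O4 breaks, and C6-N5 forms as the new bond in the same step.

What is the shape at the saddle point? There C6, O4 and N5 form a ring of three atoms, and N8 lies outside it.

What is new in the product? N5 now has three neighbours, with C6 as the new one, and bears a formal positive charge. O4 is left with N5 as its only neighbour and bears a formal negative charge.

In this class one molecule passes through the saddle point; its barriers here are measured from the minimum at the reactant end of the path, at B3LYP-D3(BJ)/def2-SVP, gas phase, on that level's own geometries and harmonic frequencies. At absolute zero the vibrations still hold energy, the zero-point energy; its change up to the saddle point corrects the electronic barrier. A correction of -2.1 kcal/mol leads from this step's barrier of 61.7 kcal/mol in electronic energy to 59.6 kcal/mol with zero-point energy. Four in five of 111 counted steps of the class show a correction from -2.2 kcal/mol to -1.4 kcal/mol, median -1.9 kcal/mol; this step's correction lies inside that range. The rule to carry over: electronic barrier less 1.9 kcal/mol gives the barrier with zero-point energy, within 0.5 kcal/mol for at least four in five counted steps. Tried on this step: 61.7 kcal/mol with 1.9 kcal/mol taken off comes to 59.8 kcal/mol; the calculation gives 59.6 kcal/mol: 0.2 kcal/mol off, inside the margin.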